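Start with me at the reactant end of the path, where you have the two molecules as drawn. Here is the whole step: `[CH2:5]=[S+:9][O-:1].C[C:8](C)=[CH:4]C=O>>C[C:8]1(C)[CH2:5][S:9][O:1][C@@H:4]1C=O`. On the left stands the sulfine `[CH2:5]=[S+:9][O-:1]`: C5 is a methylene end joined to S9 by a double bond, S9 carries the positive formal charge, and O1, bonded to S9, carries the negative one. Next to it is the alkene `C[C:8](C)=[CH:4]C=O`: C8 bears two methyl groups, C4 bears a hydrogen and the formyl group, and a double bond joins C8 to C4.

As drawn, from left to right, this step is a 1,3-dipolar cycloaddition of a sulfine (a thiocarbonyl oxide) to an alkene.

Now compare the right-hand side, `C[C:8]1(C)[CH2:5][S:9][O:1][C@@H:4]1C=O`. There C5 is bonded to C8, and O1 is bonded to C4. Two bonds form, C5-C8 and O1-C4. C5-S9 drops to a single bond, and C8-C4 drops to a single bond as well. Count the ring in the product: three atoms come from the sulfine, C5, S9 and O1, and two from the alkene, C8 and C4, which makes five. The transition state in this calculation is exo, with the formyl group as the reference group, and s-cis.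

Keep in mind that unless something else is named, an energy here is an electronic energy at B3LYP-D3(BJ)/def2-SVP in the gas phase, and a barrier is counted from the complex of the two partners, and that the charges are IAO charges and the bond orders are of Wiberg's kind, in the IAO basis.

Now walk along the path with your eye on the two new bonds. Where does the transition state lie? The transition state lies at 37% of the stretch of the path in which the bonds change, and judged by how far the bond changes have come, the transition state is early. Look at C5-C8 and O1-C4 at that spot. At 37% of the stretch of the path in which the bonds change the electronic energy at B3LYP-D3(BJ)/def2-SVP in the gas phase is 18.0 kcal/mol above the complex of the two partners, with C5-C8 at 2.01 Å (bond order 0.50), O1-C4 at 2.43 Å (0.25). In the calculation the climb to this transition state is a barrier in electronic energy above the complex of the two partners at B3LYP-D3(BJ)/def2-SVP in the gas phase that comes to 18.0 kcal/mol. Right beside it stands a barrier in electronic energy above the complex of the two partners at ωB97M-V/def2-TZVP//B3LYP-D3(BJ)/def2-SVP in the gas phase that comes to 27.0 kcal/mol.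

You have two new bonds on one path. Do they change together, or one after the other? Along the path O1-C4 lags behind C5-C8. On the stretch itself, C5-C8 is half changed at 37% of the stretch of the path in which the bonds change, and O1-C4 is half changed at 63% of that stretch.

Beyond the transition state, keep your eye on O1 and C4. At 73% of the stretch of the path in which the bonds change the electronic energy at B3LYP-D3(BJ)/def2-SVP in the gas phase is 5.0 kcal/mol above the complex of the two partners, with C5-C8 at 1.59 Å (bond order 0.91), O1-C4 at 2.05 Å (0.60). At 73% of that stretch the path is not yet at its end: the energy there lies 34.8 kcal/mol above the minimum at the product end of the path. The step comes out with a reaction energy in electronic energy between the minima at the two ends of the path at B3LYP-D3(BJ)/def2-SVP in the gas phase that comes to -29.8 kcal/mol. Oxidised sulfur needs a larger basis than def2-SVP. This step's reaction energy is better taken from ωB97M-V/def2-TZVP, which on the same geometries gives -25.4 kcal/mol.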